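We start with the bonds in `c1csc([C:1]#[N+:2][O-:5])c1.CC/[CH:4]=[CH:7]/C>>CC[C@@H:4]1[O:5][N:2]=[C:1](c2cccs2)[C@H:7]1C`: C1-C7 and O5-C4 have to be made, and nothing is drawn as breaking outright. C7-C4 drops to a single bond. C1-N2 is drawn triple in `[O-:5][N+:2]#[C:1]c1cccs1` and double in `CC[C@@H:4]1[O:5][N:2]=[C:1](c2cccs2)[C@H:7]1C`. C1, N2, O5, C4 and C7 then stand in one ring of five atoms.

As drawn, from left to right, this step is a 1,3-dipolar cycloaddition of a nitrile oxide to an alkene.

What we want on the board is the height of the saddle point between these two ends. Is that height one number? If several numbers can be quoted for the same structure, how far apart do they stand, and which way does each term push?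

We fix our convention: energies are given in electronic energy at ωB97M-V/def2-TZVP//B3LYP-D3(BJ)/def2-SVP in the gas phase and a barrier is counted from the separated molecules, unless something else is named. The calculation gives a barrier that comes to 14.1 kcal/mol above the separated molecules, in electronic energy at ωB97M-V/def2-TZVP//B3LYP-D3(BJ)/def2-SVP in the gas phase.

Now we walk through the kinds of energy, one term at a time. Zero-point energy is the vibrational energy that a molecule retains even in its vibrational ground state. With that term in place we write a barrier that comes to 14.8 kcal/mol above the separated molecules, in electronic energy with zero-point energy at ωB97M-V/def2-TZVP//B3LYP-D3(BJ)/def2-SVP in the gas phase. For the same swap, at B3LYP-D3(BJ)/def2-SVP in the gas phase, electronic energy with zero-point energy in place of electronic energy moves the barrier, counted from the separated molecules, by 0.7 kcal/mol: the two values count as about the same.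

Next on the board comes a barrier that comes to 14.5 kcal/mol above the separated molecules, in enthalpy at ωB97M-V/def2-TZVP//B3LYP-D3(BJ)/def2-SVP in the gas phase. We note the matching swap too: at B3LYP-D3(BJ)/def2-SVP in the gas phase, enthalpy in place of electronic energy moves the barrier, counted from the separated molecules, by 0.4 kcal/mol: the two values count as about the same.

Free energy is the next entry, and there we write a barrier that comes to 26.9 kcal/mol above the separated molecules, in free energy (harmonic, 1 atm) at ωB97M-V/def2-TZVP//B3LYP-D3(BJ)/def2-SVP in the gas phase. Beside it we put this: at B3LYP-D3(BJ)/def2-SVP in the gas phase, free energy (harmonic, 1 atm) in place of electronic energy raises the barrier, counted from the separated molecules, by 12.8 kcal/mol.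

What about the treatment of the low modes? Changing it brings us to a barrier that comes to 28.1 kcal/mol above the separated molecules, in free energy (low modes after Grimme, 1 atm) at ωB97M-V/def2-TZVP//B3LYP-D3(BJ)/def2-SVP in the gas phase. Again we note the swap: at B3LYP-D3(BJ)/def2-SVP in the gas phase, free energy (low modes after Grimme, 1 atm) in place of electronic energy raises the barrier, counted from the separated molecules, by 14.0 kcal/mol.

The remaining choice is the standard state. Keeping the low modes as we just treated them, we arrive at a barrier that comes to 26.2 kcal/mol above the separated molecules, in free energy (low modes after Grimme, 1 M) at ωB97M-V/def2-TZVP//B3LYP-D3(BJ)/def2-SVP in the gas phase. For that entry, at B3LYP-D3(BJ)/def2-SVP in the gas phase, free energy (low modes after Grimme, 1 M) in place of electronic energy raises the barrier, counted from the separated molecules, by 12.1 kcal/mol. Going back to the harmonic treatment, we write a barrier that comes to 25.0 kcal/mol above the separated molecules, in free energy (harmonic, 1 M) at ωB97M-V/def2-TZVP//B3LYP-D3(BJ)/def2-SVP in the gas phase. Here too we record the swap: at B3LYP-D3(BJ)/def2-SVP in the gas phase, free energy (harmonic, 1 M) in place of electronic energy raises the barrier, counted from the separated molecules, by 10.9 kcal/mol.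

Where does the step lead, once the ring is closed? The step shows a -46.5 kcal/mol reaction energy between the minima at the two ends of the path, in electronic energy at ωB97M-V/def2-TZVP//B3LYP-D3(BJ)/def2-SVP in the gas phase. It also shows a -37.4 kcal/mol reaction energy between the minima at the two ends of the path, in electronic energy at B3LYP-D3(BJ)/def2-SVP in the gas phase.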